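What can be read off the drawings before any number is asked for? One molecule is `C=CC(C)=C=N`, with labels `C[C:1](=[C:7]=N)[CH:6]=[CH2:3]`. C1 carries a methyl group and is joined on one side to C7, the cumulated carbon that also holds the nitrogen, and on the other side to C6, which leads on to the terminal methylene carbon C3. The other molecule is `C=O`, with labels `O=[CH2:2]`: its carbon C2 bears the oxygen and the hydrogen H2. In the product `[H]/N=[C:7]([CH:2]=O)\[C:1](C)=[CH:6]/[CH3:3]` the formyl group sits on C7 and the former H2 sits on C3.

Which bonds have to change? C7-C2 forms, C3-H2 forms, and C2-H2 breaks. In the drawings C7-C1 drops to a single bond, C1-C6 rises to a double bond, and C3-C6 drops to a single bond. The reacting atoms H2, C2, C7, C1, C6 and C3 form a ring of six atoms at the transition state.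

What would one expect from the structures alone? The forecaster reasoned that C7 should attack the carbonyl carbon C2 and that the carbon-carbon bond should therefore open the motion. It thought that the hydrogen would migrate afterwards, so that the path would run in two stages over one saddle. Within the hydrogen transfer the forecaster expected C2-H2 to loosen ahead of the engagement of C3-H2, since C3 was thought to become receptive only after charge had flowed toward nitrogen. The forecaster argued that the formyl bond to hydrogen should be costly to break and that H2 would have to cross the ring, and from this it guessed its barrier. The forecaster judged that the transition state would be central.

Two conventions have to be known ahead of the numbers. For the energies, unless something else is named, an energy here is an electronic energy at B3LYP-D3(BJ)/def2-SVP in the gas phase, and a barrier is counted from the complex of the two partners. For the bonds, bond orders are Wiberg bond orders in the IAO basis.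

Where do the three bonds stand at the top of the path, and what does it cost to be there? In the calculation, at 43% of the stretch of the path in which the bonds change the electronic energy at B3LYP-D3(BJ)/def2-SVP in the gas phase is 33.3 kcal/mol above the complex of the two partners, with C3-H2 at 1.53 Å (bond order 0.33), C7-C2 at 2.05 Å (0.35), C2-H2 at 1.29 Å (0.56). The climb comes out as a barrier in electronic energy above the complex of the two partners at B3LYP-D3(BJ)/def2-SVP in the gas phase that comes to 33.3 kcal/mol. A second treatment on the same geometry has a barrier in electronic energy above the complex of the two partners at ωB97M-V/def2-TZVP//B3LYP-D3(BJ)/def2-SVP in the gas phase that comes to 39.3 kcal/mol. On the height, the blind forecast of 28.0 kcal/mol for the barrier in electronic energy above the complex of the two partners at B3LYP-D3(BJ)/def2-SVP in the gas phase was 5.3 kcal/mol too low.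

How is that point placed among the bond changes? The blind forecast that the transition state would be central does not hold: judged by how far the bond changes have come, the transition state is early.

Do the three bonds share their progress there? C3-H2, C7-C2 and C2-H2 are about equally far along at the transition state. As to the number of stages, the blind forecast that the path would run in two stages does not hold: the path has a single stage. The sequence within the hydrogen transfer: the forecast that C2-H2 would change before C3-H2 along the path stays open: the calculation does not settle it.

What remains to be looked at near the product end is the carbon-carbon distance and whatever is left between C2 and H2. There, at 95% of the stretch of the path in which the bonds change the electronic energy at B3LYP-D3(BJ)/def2-SVP in the gas phase is 16.1 kcal/mol below the complex of the two partners, with C3-H2 at 1.10 Å (bond order 0.92), C7-C2 at 1.67 Å (0.86), C2-H2 at 2.02 Å (0.03).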